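Bonds come first for me, and this step holds them: `CC[C@@H]1OC2(CCN(C)CC2)C[C:1]1=[O:5].[RuH2:3]<-1<-2(<-[P](C(C)C)(CC[NH:4]2CC[P]1(C(C)C)C(C)C)C(C)C)<-[C-]#[O+]>>CC[C@@H]1OC2(CCN(C)CC2)C[C@@H:1]1[O-:5].[RuH+:3]<-1<-2(<-[NH:4](CC[P]1(C(C)C)C(C)C)CC[P]2(C(C)C)C(C)C)<-[C-]#[O+]`. As the drawing has it, C1-H3 forms, and Ru3-H3 breaks. The step is the shift of a hydride from a pincer complex of ruthenium to a carbonyl group, as far as the ion pair. Now I read the metal. In the starting complex Ru3 carries carbon monoxide and an amine pincer with two diisopropylphosphino arms. I also see a second hydride on Ru3 beside H3, and H4 sits on N4 of the pincer. OrbMol v2 (a neural network potential) produced both geometries and energies. Now I read the partner. It is a ketone: C1 carries O5 inside an oxolanone ring, with an ethyl group on the neighbouring carbon and a methylpiperidine ring joined at the spiro carbon. The ethyl-bearing carbon is a stereocentre, and C1 becomes a new one in the drawn end. That end shows an alkoxide at O5 and a cationic ruthenium centre, with carbon monoxide and the pincer still on Ru3. Some things stay open for me. Do the partners stay together? Does H4 stay on N4, or does it go over to O5? Does H3 lose all touch with Ru3? How far along is H3 at the top? What does the step cost? I walk the points in order. Bond lengths at the start and the end are left out, as too few were checked. At the start the two drawn molecules form one complex. Then I climb to the top. C1-H3 is 1.59 Å at the top, and Ru3-H3 is 1.78 Å at the top. O5···H4 is 1.90 Å at the top, and at the top N4-H4 is 1.03 Å. At the top O5-C1 is 1.25 Å. At the top the angle Ru3-H3-C1 comes to 144°, and at the top the angle N4-H4-O5 comes to 148°. At the top Ru3-N4 comes to 2.18 Å. Then I go on to the finish. At the end H4 is still on N4 and holds O5, and the two ions lie together as a pair. It is not drawn, but at the end H3 is still held by Ru3 as well. Now the energies. OrbMol v2 approximates ωB97M-V/def2-TZVPD, and a small network trained at that level on like steps corrected the electronic energies. Zero-point energy is left out of the electronic energies, while a hydrogen moves in this step. The measure is gas-phase electronic energy, from the first minimum. I read a 9.2 kcal/mol barrier. The barrier counts from one arrangement and conformer of the partners, and a lower one is not ruled out. The end lies 6.1 kcal/mol above the start, and I note a barrier that comes to 3.1 kcal/mol for the way back. The other steps of the cycle were not computed.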